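`CC(C)(C)[C:5]#[N+:6][CH-:2][C:7](C1CC1)=[O:3]`

The reactant as drawn carries a tert-butyl group on C5 and a cyclopropyl group on C7. C5 is triply bonded to N6, which bears the formal positive charge. C2, the neighbour of N6 on its other side, bears the formal negative charge and one hydrogen, and it is joined to C7, which carries the carbonyl oxygen O3. The chain of C5, N6, C2, C7 and O3 thus has C5 and O3 at its two ends.

The step is drawn as `CC(C)(C)[C:5]#[N+:6][CH-:2][C:7](C1CC1)=[O:3]>>CC(C)(C)[c:5]1[n:6][cH:2][c:7](C2CC2)[o:3]1`. The step drawn here, read from left to right, is a ring closure of a C-acyl nitrile ylide to an oxazole.

The product has a five-membered ring of C5, N6, C2, C7 and O3, closed by the new bond C5-O3. In the ring as written with localised bonds, C5-N6 drops from a triple to a double bond, C2-C7 gains double-bond character and C7-O3 drops to a single bond. The saddle point and the minima on both sides were optimised at B3LYP-D3(BJ)/def2-SVP, and every other level in this discussion is a single point on those geometries. Two questions are open. How high is the barrier at each level, and how far does each single point stand from the level of the optimisation?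

Unless something else is named, barriers are counted from the minimum at the reactant end of the path and given in electronic energy, in the gas phase, at B3LYP-D3(BJ)/def2-SVP. At the level of the optimisation, the ring closure has a barrier of 1.9 kcal/mol in electronic energy above the minimum at the reactant end of the path at B3LYP-D3(BJ)/def2-SVP in the gas phase. The first single point yields a barrier of 1.3 kcal/mol in electronic energy above the minimum at the reactant end of the path at B3LYP-D3(BJ)/6-31G(d)//B3LYP-D3(BJ)/def2-SVP in the gas phase. For the second, the calculation has a barrier of 1.8 kcal/mol in electronic energy above the minimum at the reactant end of the path at M06-2X/6-31G(d)//B3LYP-D3(BJ)/def2-SVP in the gas phase. The third single point comes out with a barrier of 2.0 kcal/mol in electronic energy above the minimum at the reactant end of the path at M06-2X/6-311+G(d,p)//B3LYP-D3(BJ)/def2-SVP in the gas phase.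

What separates the two ends of the path? The level of the optimisation has a reaction energy that comes to -36.9 kcal/mol in electronic energy between the minima at the two ends of the path at B3LYP-D3(BJ)/def2-SVP in the gas phase. The first single point has a reaction energy that comes to -38.3 kcal/mol in electronic energy between the minima at the two ends of the path at B3LYP-D3(BJ)/6-31G(d)//B3LYP-D3(BJ)/def2-SVP in the gas phase. The second brings a reaction energy that comes to -46.7 kcal/mol in electronic energy between the minima at the two ends of the path at M06-2X/6-31G(d)//B3LYP-D3(BJ)/def2-SVP in the gas phase. The third brings a reaction energy that comes to -43.1 kcal/mol in electronic energy between the minima at the two ends of the path at M06-2X/6-311+G(d,p)//B3LYP-D3(BJ)/def2-SVP in the gas phase.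

How far, then, does each single point stand from the level of the optimisation for this one saddle point? The three cases are taken in the same sequence. With B3LYP-D3(BJ)/def2-SVP as the reference, B3LYP-D3(BJ)/6-31G(d)//B3LYP-D3(BJ)/def2-SVP moves the barrier, counted from the minimum at the reactant end of the path, by no more than 0.6 kcal/mol, in electronic energy in the gas phase: the two values count as about the same. Next, with B3LYP-D3(BJ)/def2-SVP as the reference, M06-2X/6-31G(d)//B3LYP-D3(BJ)/def2-SVP moves the barrier, counted from the minimum at the reactant end of the path, by no more than 0.1 kcal/mol, in electronic energy in the gas phase: the two values count as about the same. For the third single point, with B3LYP-D3(BJ)/def2-SVP as the reference, M06-2X/6-311+G(d,p)//B3LYP-D3(BJ)/def2-SVP moves the barrier, counted from the minimum at the reactant end of the path, by no more than 0.1 kcal/mol, in electronic energy in the gas phase: the two values count as about the same.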